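`Cl[C:2]([CH:1]=[C:10]=[O:7])=[O:6].Fc1ccc([C:4]#[CH:9])cc1>>Fc1ccc(-[c:4]2[c:10](=[O:7])[cH:1][c:2](Cl)[o:6][cH:9]2)cc1`

`FC(F)(F)[C:2]([CH:1]=[C:10]=[O:7])=[O:6].Fc1ccc([C:4]#[CH:9])cc1>>Fc1ccc(-[c:4]2[c:10](=[O:7])[cH:1][c:2](C(F)(F)F)[o:6][cH:9]2)cc1`

Taken from left to right as drawn, the one reaction is a [4+2] cycloaddition of an alpha-oxoketene with an alkyne to a 4H-pyran-4-one and so is the other.

The alkyne is the same in both reactions: a para-fluorophenyl ring carrying a terminal triple bond between C4 and C9, with the ring on C4. The open-chain partner also has the same backbone in both, with O7 on the ketene carbon C10, then C1 with its hydrogen, then the carbonyl carbon C2 with O6. In the chloro member, that partner is an acid chloride; in the trifluoromethyl member, it is a trifluoromethyl ketone.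

Each left-hand side holds two molecules, and each right-hand side holds one. That product is a six-membered ring with one oxygen in it and a ring carbonyl opposite that oxygen. Two bonds form, O6-C9 and C10-C4, and these close the ring. No atom leaves. The double bonds O6-C2 and C1-C10 are gone, and a single bond now joins each pair of atoms. The triple bond C9-C4 is now a double bond, and C2-C1 rises to a double bond.

The one group changed is the one on C2: chlorine in the chloro member, trifluoromethyl in the trifluoromethyl member. On the left-hand side, it sits on the carbonyl carbon. On the right-hand side, it sits on the same carbon, now a ring atom between O6 and C1. It therefore stands directly on an atom whose bonds change, next to O6, and two bonds from C10.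

Right-hand side less left-hand side, taken between the separate, relaxed molecules of the two sides: that is either member's reaction energy; lower means more negative or less positive, and a lower member is named only where the two differ by more than 1.0 kcal/mol; the structures of reactants and products were optimised once, at B3LYP-D3(BJ)/def2-SVP, and both levels use them; only the level changes; the reaction energies stay electronic and in the gas phase.

For the reaction energy at M06-2X/def2-TZVP the calculation returns -44.8 kcal/mol for the chloro member and -54.7 kcal/mol for the trifluoromethyl member, so that the trifluoromethyl member lies 9.9 kcal/mol lower.

At ωB97M-V/def2-TZVP, -44.6 kcal/mol is computed as the reaction energy of the chloro member, -54.8 kcal/mol as that of the trifluoromethyl member: the trifluoromethyl member is lower in reaction energy by 10.2 kcal/mol.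

The difference, the trifluoromethyl member's reaction energy less the chloro member's, is itself a reaction energy: that of a formal exchange, the trifluoromethyl member's reaction run forwards and the chloro member's run backwards.

The step from M06-2X/def2-TZVP to ωB97M-V/def2-TZVP changes the reaction energy of the chloro member by +0.2 kcal/mol and that of the trifluoromethyl member by -0.1 kcal/mol; that takes the difference from -9.9 kcal/mol to -10.2 kcal/mol: a change of 0.3 kcal/mol.

From 229 reactions of this class 333 pairs were formed and counted: 0.3 kcal/mol is the median size of a difference's change, 0.5 kcal/mol that of a reaction energy's shift; in eight pairs out of ten the change is 0.6 kcal/mol or less; ranking is possible at M06-2X/def2-TZVP for 214 pairs: at ωB97M-V/def2-TZVP the ranking comes out the same in 202, opposite in none, too close to call in 12; that count includes this pair.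

For a pair of the class that was not counted, take the difference at ωB97M-V/def2-TZVP to be its value at M06-2X/def2-TZVP: within 0.6 kcal/mol of that value eight times out of ten; in 202 of the 214 ranked pairs the lower member stays the same; the 0.3 kcal/mol of a difference compares with 0.5 kcal/mol for a reaction energy on its own: larger, though not double; what is measured is the change of level, not the error of either level.

The rule, applied to this pair, misses by 0.3 kcal/mol, within the 0.6 kcal/mol allowed; the ranking is the same both times: the trifluoromethyl member lies lower at M06-2X/def2-TZVP and at ωB97M-V/def2-TZVP.

How often such an estimate holds was counted on some computed cases of the class; for further cases it may hold less often.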